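Notes to self, reading the drawing: `c1(ccc2[n:4]nc(c(c2c1)C)C)C(NC1CN(c2nc(F)ccc2)C1)=O.[Br:6][CH2:8]C=C>>c1cc(cc2c1[n+:4](nc(C)c2C)[CH2:8]C=C)C(NC1CN(C1)c1nc(ccc1)F)=O.[Br-:6]`. N4 is a ring nitrogen of the bicyclic core, bonded to the second ring nitrogen and to a ring-fusion carbon. The two methyl groups stand on ring carbons that are not bonded to N4, and the amide side chain stands on the benzene ring of the core. On the other partner, C8 is a methylene carrying Br6 and a vinyl group. N4-C8 forms and C8-Br6 breaks. In the product N4 carries the formal positive charge and bromide stands as a separate anion.

The step is a substitution of halide by the ring nitrogen of a pyridine-type heteroarene.

What is open: how high is the barrier at this one saddle point? Which kind of energy is meant, and from which zero is it counted?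

Behind the geometries and energies stands OrbMol v2, which is a neural network potential. One convention for these notes: gas-phase electronic energy is meant, measured from the isolated molecules, where nothing else is named. Bare electronic energy is the plain case, and the calculation finds a barrier of 25.3 kcal/mol, in electronic energy, above the isolated molecules. The path was traced from one starting conformer.

The next kind to place is free energy, with low modes after Grimme. That treatment blends one term alone: each vibration counts as something between a plain oscillator and a free rotor, and the softer the vibration, the closer to the rotor. On the scale of free energy (298 K and 1 atm, Grimme's treatment of low modes), the barrier counted from the separate molecules stands 14.5 kcal/mol higher than in electronic energy. The saddle point then stands at a barrier of 39.8 kcal/mol, in free energy, above the separate molecules.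

Now the other question: where does the count begin? Two partners offer two zeros, the separate molecules or the bound assembly that they form. The electronic barrier is 5.8 kcal/mol higher from the two partners' complex than from the separate molecules. Counted that way, the calculation yields a barrier of 31.1 kcal/mol, in electronic energy, above the complex of both partners. Its free-energy counterpart is a barrier of 33.2 kcal/mol, in free energy, above the complex of both partners. The potential mimics ωB97M-V in def2-TZVPD.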